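`C[N:6]([C:7](CC#N)=[O:5])[Si:4](C)(C)C>>C/[N:6]=[C:7](\CC#N)[O:5][Si:4](C)(C)C`

`C[N:6]([CH:7]=[O:5])[Si:4](C)(C)C>>C/[N:6]=[CH:7]/[O:5][Si:4](C)(C)C`

Read from left to right, both reactions drawn here are of one class: each is a 1,3-shift of a silyl group from nitrogen to oxygen.

The single change between the two structures lies on C7: the cyanomethyl member has a cyanomethyl group there, and the hydrogen member has a hydrogen atom. In each reactant C7 is a carbonyl carbon, double-bonded to O5 and single-bonded to N6, and N6 also bears a methyl group and a trimethylsilyl group, whose silicon is Si4. Each reactant is an amide with silicon on its nitrogen: a cyanoacetamide in the cyanomethyl member, a formamide in the hydrogen member. In both members the Si4-O5 bond forms and the Si4-N6 bond breaks; N6-C7 rises to a double bond and C7-O5 drops to a single bond. The varied group sits on C7, which belongs to neither the forming bond nor the breaking bond and is directly bonded to both N6 and O5, the atoms that gain and lose a bond to Si4. In the cyanomethyl member a methylene carbon joins C7 to the cyano group. Each product is a silyl imidate, with the trimethylsilyl group on O5 and the methyl group on N6.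

Each structure is the one optimised in the gas phase, and the solvent model is laid on it by a single point; all barriers here are electronic energies from one level, B3LYP-D3(BJ)/def2-SVP; a gap is called only where it is larger than 1.0 kcal/mol; either member's barrier starts from the reactant at its lowest located minimum. In the gas phase one finds a barrier of 19.9 kcal/mol for the cyanomethyl member and of 21.4 kcal/mol for the hydrogen member: the cyanomethyl member has the lower one, by 1.5 kcal/mol. In a conductor-like polarizable continuum model of acetonitrile the barrier is 20.8 kcal/mol for the cyanomethyl member and 22.6 kcal/mol for the hydrogen member; between the two lies a gap of 1.8 kcal/mol, the cyanomethyl member being the lower. With the change of medium the cyanomethyl member's barrier moves by +0.9 kcal/mol and the hydrogen member's by +1.2 kcal/mol; with its sign, as the hydrogen member's barrier less the cyanomethyl member's, the gap reads +1.5 kcal/mol and then +1.8 kcal/mol: a move of 0.3 kcal/mol. With 244 pairs of 171 reactions of this class counted, the sizes of the moves have these medians: 0.8 kcal/mol for a barrier, 0.2 kcal/mol for a gap; for eight of ten gaps the move is 0.5 kcal/mol or less; 162 of the pairs have a gap that is called in the gas phase: in the conductor-like model of acetonitrile the order is kept in 152 of these, turned round in none and too close to call in 10; this pair is one of those counted. With a further pair of the class in view, the gap in the gas phase stands for the gap in the conductor-like model of acetonitrile, give or take 0.5 kcal/mol in eight cases of ten; a barrier by itself moves by 0.8 kcal/mol in the median, at least twice as far as a gap (0.2 kcal/mol); the 0.5 kcal/mol comes from the spread of the gaps' moves and holds nothing of the error of the continuum model. Worked on this pair: a move of 0.3 kcal/mol, within the 0.5 kcal/mol that eight of ten keep; and the order stands: the lower barrier is the cyanomethyl member's in the gas phase and in the conductor-like model of acetonitrile.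

How often such an estimate holds was counted on some computed cases of the class; for further cases it may hold less often.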